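Start with the drawing: `O=c1o[cH:1][cH:2][cH:7][c:4]1F.c1coc([C:6]#[CH:8])c1>>O=C1O[C@H:1]2[CH:2]=[CH:7][C@:4]1(F)[CH:8]=[C:6]2c1ccco1`. On the six-membered ring, C4 carries the fluorine and sits next to the carbonyl carbon, and C1 carries a hydrogen and is bonded to the ring oxygen. On the alkyne, C6 carries the furan ring and C8 is the end carbon with its hydrogen. Two bonds form, C4-C8 and C1-C6. In the ring, C7-C2 gains double-bond character, and C4-C7 and C2-C1 each drop to a single bond, while in the alkyne C6-C8 drops from a triple to a double bond.

The step drawn here, read from left to right, is a Diels-Alder reaction of a 2-pyrone with an alkyne.

The forecaster reasoned that this ring would be a reluctant partner because it would give up its delocalization. It thought the alkyne would be a poor partner too because the triple bond would demand more distortion. It expected the addition to be sluggish. The forecaster reasoned that trading pi bonds for two new single bonds would release energy. It expected the step to run downhill, with the gain cut back by the lost delocalization and the bridged ester.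

For the numbers, what follows is electronic energy at ωB97M-V/def2-TZVP on geometries from B3LYP-D3(BJ)/def2-SVP in the gas phase wherever nothing else is named, with each barrier counted from the separated molecules. The calculation finds a 19.6 kcal/mol barrier in electronic energy above the separated molecules at ωB97M-V/def2-TZVP//B3LYP-D3(BJ)/def2-SVP in the gas phase. The blind forecast of 28.0 kcal/mol for the barrier in electronic energy above the separated molecules at ωB97M-V/def2-TZVP//B3LYP-D3(BJ)/def2-SVP in the gas phase lies 8.4 kcal/mol over the calculated value.

Zero-point energy is the energy that the vibrations of a molecule hold even in their lowest state. With it included, the climb comes to a 20.2 kcal/mol barrier in electronic energy with zero-point energy above the separated molecules at ωB97M-V/def2-TZVP//B3LYP-D3(BJ)/def2-SVP in the gas phase. Enthalpy comes next, with a 19.8 kcal/mol barrier in enthalpy above the separated molecules at ωB97M-V/def2-TZVP//B3LYP-D3(BJ)/def2-SVP in the gas phase. Free energy then brings a 33.0 kcal/mol barrier in free energy (harmonic, 1 atm) above the separated molecules at ωB97M-V/def2-TZVP//B3LYP-D3(BJ)/def2-SVP in the gas phase. A different treatment of the low modes brings a 33.9 kcal/mol barrier in free energy (low modes after Grimme, 1 atm) above the separated molecules at ωB97M-V/def2-TZVP//B3LYP-D3(BJ)/def2-SVP in the gas phase. The standard state is the last switch, and it brings a 31.1 kcal/mol barrier in free energy (harmonic, 1 M) above the separated molecules at ωB97M-V/def2-TZVP//B3LYP-D3(BJ)/def2-SVP in the gas phase. With the low modes and the standard state both changed, the figure is a 32.0 kcal/mol barrier in free energy (low modes after Grimme, 1 M) above the separated molecules at ωB97M-V/def2-TZVP//B3LYP-D3(BJ)/def2-SVP in the gas phase.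

Now back to bare electronic energy, with the method as the thing to vary: keeping the structures of the saddle point and of the minima on both sides as B3LYP-D3(BJ)/def2-SVP gave them, the barrier in electronic energy above the separated molecules in the gas phase is 15.1 kcal/mol at B3LYP-D3(BJ)/def2-SVP, 12.4 kcal/mol at PBE0-D3(BJ)/def2-SVP, 22.8 kcal/mol at ωB97X-D/def2-TZVP and 19.6 kcal/mol at ωB97M-V/def2-TZVP. The method that supplied the geometries serves as the reference for two comparisons. Set against B3LYP-D3(BJ)/def2-SVP, PBE0-D3(BJ)/def2-SVP//B3LYP-D3(BJ)/def2-SVP lowers the barrier, counted from the separated molecules, by 2.7 kcal/mol, both in electronic energy in the gas phase. In the second comparison, set against B3LYP-D3(BJ)/def2-SVP, ωB97X-D/def2-TZVP//B3LYP-D3(BJ)/def2-SVP raises the barrier, counted from the separated molecules, by 7.7 kcal/mol, both in electronic energy in the gas phase.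

Continuum solvent comes last. Going from the gas phase to a conductor-like polarizable continuum model of acetonitrile at B3LYP-D3(BJ)/def2-SVP, in electronic energy, raises the barrier, counted from the separated molecules, by 2.2 kcal/mol, and going from the gas phase to the SMD (solvation model based on density) continuum model of acetonitrile at B3LYP-D3(BJ)/def2-SVP, in electronic energy, raises the barrier, counted from the separated molecules, by 1.7 kcal/mol. For the other solvent, going from the gas phase to a conductor-like polarizable continuum model of toluene at B3LYP-D3(BJ)/def2-SVP, in electronic energy, raises the barrier, counted from the separated molecules, by 1.2 kcal/mol, and going from the gas phase to the SMD (solvation model based on density) continuum model of toluene at B3LYP-D3(BJ)/def2-SVP, in electronic energy, moves the barrier, counted from the separated molecules, by 1.0 kcal/mol, which counts as about the same.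

That leaves the place where the step ends up. The step has a reaction energy of -32.3 kcal/mol in electronic energy between the minima at the two ends of the path at B3LYP-D3(BJ)/def2-SVP in the gas phase. It also has a reaction energy of -36.3 kcal/mol in electronic energy between the minima at the two ends of the path at ωB97M-V/def2-TZVP//B3LYP-D3(BJ)/def2-SVP in the gas phase. The calculation adds a reaction energy of -43.2 kcal/mol in electronic energy between the separate, relaxed molecules of the two sides at ωB97M-V/def2-TZVP//B3LYP-D3(BJ)/def2-SVP in the gas phase. The blind forecast of -15.0 kcal/mol for the reaction energy in electronic energy between the separate, relaxed molecules of the two sides at ωB97M-V/def2-TZVP//B3LYP-D3(BJ)/def2-SVP in the gas phase lies 28.2 kcal/mol over the calculated value.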